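`C[C@@H]([C@H]1CC[C@H](c2ccnc(C(F)(F)F)c2)CC1)[C:5]([NH:2][c:4]1ccc(Cl)c[cH:3]1)=[O:6]`

A pyridine ring, with a trifluoromethyl group on the carbon beside its nitrogen, is joined by a single bond to a cyclohexane ring. The ring carbon across from that junction bears a side carbon with a methyl group, and this side carbon is bonded to the carbonyl carbon C5 of an amide, whose nitrogen N2 carries H2 and, through C4, a benzene ring with chlorine opposite C4: `C[C@@H]([C@H]1CC[C@H](c2ccnc(C(F)(F)F)c2)CC1)[C:5]([NH:2][c:4]1ccc(Cl)c[cH:3]1)=[O:6]`. The motion is a rotation about the carbon-nitrogen bond of an N-aryl amide. The moving part is C5-N2, which joins the carbonyl carbon, holding O6, to the nitrogen, holding H2 and C4. We ran OrbMol v2, a neural network potential.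

The forecaster read the start as the familiar secondary anilide arrangement, with C4 on the oxygen side and H2 pointing away from O6, which holds the aryl ring in the amide plane, allows a weak contact between O6 and the ortho hydrogen on C3, and keeps the ring clear of the branched alpha carbon. The end state, it reasoned, swaps these positions and presses the aryl ring against the carbon bearing the methyl and cyclohexyl groups, forcing the ring out of the amide plane at the cost of some conjugation and the ortho contact. It therefore judged the end clearly uphill in the gas phase, and somewhat more so than a simple acetanilide, given the branching. The barrier it traced mainly to breaking the overlap between the nitrogen lone pair and the carbonyl. That lone pair is already drawn on by the aryl group, with a little further withdrawal from the chlorine, and strain in the planar form together with the isolated gas-phase setting trims the cost again, so it looked for a barrier below that of an alkyl amide. At the saddle point it pictured a pyramidalised nitrogen with its lone pair in the carbonyl plane, and C5-N2 stretched to roughly a single bond between trigonal carbon and nitrogen.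

The calculation follows that path from minimum to minimum. The measure is electronic energy in the gas phase, the zero the start. The rotation climbs over a barrier of 16.6 kcal/mol. Only one starting conformer was followed. The guess for the barrier, 15.0 kcal/mol, lay 1.6 kcal/mol too low. The second minimum sits 2.5 kcal/mol above the first, and the guess for end minus start, 4.0 kcal/mol, lay 1.5 kcal/mol too high. The path also carries a return barrier of 14.1 kcal/mol.

The atoms about C5-N2 trace the motion in turn. The side of O6 is held by C4 at the start and by H2 at the end. The torsion angle O6-C5-N2-H2 reads 70° at the saddle point, against about 180° at the start and about 5° at the end. The torsion angle O6-C5-N2-C4 moves from about 5° through -58° at the saddle point to about 180°. At the saddle point C4 and H2 straddle the carbonyl plane and lean toward O6. At the saddle point C5-N2 comes to 1.45 Å; it is 1.37 Å at the start and 1.37 Å at the end, and for the axis at the saddle point the guess was 1.44 Å, 0.01 Å too short. The angle sum at N2 reads about 340° at the saddle point, against 360° at the start and 360° at the end. The bond can also turn with the nitrogen pyramid inverted; that saddle point was not computed. At the start C5-O6 is 1.22 Å, at the saddle point 1.20 Å, at the end 1.22 Å. N2-C4 turns as well on the way: at the saddle point the twist about N2-C4 (zero when flat) comes to about 35°; it is about 5° at the start and about 70° at the end. The potential was fitted to ωB97M-V/def2-TZVPD.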